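How do I read this step from its structures, and what barrier do I give it?

Begin with the groups on and next to the reacting atoms in the reaction as drawn: `C/[N:5]=[C:7](C(F)F)/[CH:4]=[C:9](/C)[O:6][C:1](C)=O>>C[N:5](/[C:7](C(F)F)=[CH:4]\[C:9](C)=[O:6])[C:1](C)=O`.

The step drawn here, read from left to right, is a 1,5-shift of an acyl group from oxygen to nitrogen.

Take the reactant, `C/[N:5]=[C:7](/[CH:4]=[C:9](/C)[O:6][C:1](C)=O)C(F)F`, from its nitrogen end. N5 carries a methyl group and is joined by a double bond to C7. C7 bears a difluoromethyl group, a carbon with one hydrogen and two fluorines, and is joined by a single bond to C4. C4 carries one hydrogen and is joined by a double bond to C9. C9 carries a methyl group and O6. O6 is joined by a single bond to C1, the carbonyl carbon of an acetyl group, and C1 keeps its own methyl group and its own carbonyl oxygen on both sides of the arrow. Counted along the chain, N5, C7, C4, C9 and O6 make five atoms, with the acetyl group on the oxygen at the far end and the nitrogen at the other. Both sides are open chains with the same atoms, and neither side has a ring or a formal charge.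

Now the bonds. At C1, the N5-C1 bond forms and the O6-C1 bond breaks. Along the chain, C7-C4 rises to a double bond and C9-O6 rises to a double bond, while N5-C7 drops to a single bond and C4-C9 drops to a single bond.

The product, `C[C:9](=[O:6])/[CH:4]=[C:7](/C(F)F)[N:5](C)[C:1](C)=O`, is new in two places: N5 is now an amide nitrogen bearing the acetyl group, and O6 is now the carbonyl oxygen of a methyl ketone at C9.

Counted from the reactant at its lowest located minimum; in this class one molecule passes through the saddle point; all at B3LYP-D3(BJ)/def2-SVP, geometries and harmonic frequencies too, as an ideal gas at 298.15 K and 1 atm. Added here are the changes in zero-point energy and thermal enthalpy and the entropy term, which is minus the temperature times the change in entropy. In electronic energy 7.1 kcal/mol, in free energy 8.9 kcal/mol: this reaction's correction comes to +1.8 kcal/mol. The entropy term alone comes to +2.6 kcal/mol: a single molecule keeps its translation and nearly all its rotation on the way to the saddle point. 96 reactions counted for the class: a median correction of +2.0 kcal/mol, four in five between +1.2 kcal/mol and +2.5 kcal/mol; here it lies inside that range. Adding 2.0 kcal/mol to the electronic barrier of each of these reactions gave the one in free energy to within 0.8 kcal/mol in at least four cases in five: the margin to keep. 7.1 kcal/mol plus 2.0 kcal/mol makes 9.1 kcal/mol; computed: 8.9 kcal/mol; the gap, 0.2 kcal/mol, lies inside the margin.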